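Start with what sits at the reacting atoms in `C[S@:8](=O)[O:7][CH2:4][C:9](C1OCCO1)=[CH2:2]>>C[S@@:8](=O)([CH2:2][C:9](C1OCCO1)=[CH2:4])=[O:7]`: on the left, sulfur S8 carries a methyl group, an oxo oxygen and O7, and C9 carries a dioxolane ring.

The step drawn here, read from left to right, is a [2,3] rearrangement of an allyl sulfinate to an allyl sulfone.

The starting material is built as a chain: O7 links S8 to the methylene carbon C4, C4 is bonded to C9, and C9 is double-bonded to C2, a methylene end with two hydrogens. The dioxolane ring has five atoms, three carbons and two oxygens, and it is attached to C9 through the carbon between its two oxygens. The product is a methyl sulfone in which sulfur has four partners instead of three: the methyl group, two oxygens drawn with double bonds, and C2. The new bond on the product side is C2-S8, and the bond that is gone is C4-O7. C2-C9 drops to a single bond. C9-C4 rises to a double bond, which makes C4 the methylene end of the product's alkene. O7-S8 rises to a double bond. On the left, S8 is drawn as a stereocentre; on the right, its two oxygens are drawn alike.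

Each reaction energy is taken between the reactant and the product, each at its lowest located minimum; only the level of the energy changes: the geometries are those of B3LYP-D3(BJ)/def2-SVP; all energies are electronic energies in the gas phase.

At B3LYP-D3(BJ)/def2-SVP this step's reaction energy is 1.9 kcal/mol; at ωB97M-V/def2-TZVP it is -13.0 kcal/mol; the shift is -14.9 kcal/mol; the two levels give the reaction energy opposite signs.

For this class (97 counted steps), the same change of level shifts the reaction energy by -14.6 kcal/mol in the median, by -15.5 kcal/mol to -13.5 kcal/mol in eight of ten; this step is among those counted and lies inside that span.

Given a further step of the class, take 14.6 kcal/mol off the value at B3LYP-D3(BJ)/def2-SVP, and the result estimates its reaction energy at ωB97M-V/def2-TZVP, give or take 1.1 kcal/mol, as far as that span reaches from the median; what the margin covers is the shift's spread among the counted steps, not the error of either level.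

On this step: 1.9 kcal/mol less 14.6 kcal/mol gives -12.7 kcal/mol; at ωB97M-V/def2-TZVP the calculation gives -13.0 kcal/mol, 0.3 kcal/mol away, inside the margin.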